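Question: for the addition of the azide `N#CCN=[N+]=[N-]` to the cyclopropene `CC1=CC1`, describe the step from its structures and say how the computed barrier differs among the levels applied to it.

Answer. The labelled reaction is `N#CC[N:5]=[N+:9]=[N-:3].C[C:1]1=[CH:2]C1>>C[C@:1]12C[C@H:2]1[N:5](CC#N)[N:9]=[N:3]2`. In the azide, the three nitrogens run N5, N9, N3 in a chain. N5 carries a methylene group that bears a cyano group, N9 is drawn with a positive formal charge, and the terminal N3 with a negative one. In the cyclopropene, C1 and C2 are the two doubly bonded carbons of a three-membered ring. C1 carries a methyl group, C2 carries a hydrogen, and both are joined to the ring's one methylene carbon. The product `C[C@:1]12C[C@H:2]1[N:5](CC#N)[N:9]=[N:3]2` has N5 bonded to C2 and N3 bonded to C1, so N5-C2 forms and N3-C1 forms. C2-C1 and N5-N9 each drop to a single bond, and the three-membered ring stays in place, now fused to a new ring that holds all three nitrogens. At the saddle point the reacting atoms form a ring of five atoms: C1, C2, N5, N9 and N3.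

The saddle point and the minima on both sides were optimised at B3LYP-D3(BJ)/def2-SVP, and every other level is a single point on those geometries. For the energies, barriers are counted from the separated molecules; unless something else is named they are given in electronic energy, in the gas phase, at B3LYP-D3(BJ)/def2-SVP.

What does leaving this level do to the barrier, and by how much? The levels are taken by name, beginning with the one that keeps the same basis set. In the calculation, going from B3LYP-D3(BJ)/def2-SVP to B3LYP/def2-SVP//B3LYP-D3(BJ)/def2-SVP, in electronic energy in the gas phase, raises the barrier, counted from the separated molecules, by 6.1 kcal/mol. Next, going from B3LYP-D3(BJ)/def2-SVP to PBE0-D3(BJ)/def2-SVP//B3LYP-D3(BJ)/def2-SVP, in electronic energy in the gas phase, moves the barrier, counted from the separated molecules, by 0.3 kcal/mol, which counts as about the same. With the other basis set under that name, going from B3LYP-D3(BJ)/def2-SVP to PBE0-D3(BJ)/def2-TZVP//B3LYP-D3(BJ)/def2-SVP, in electronic energy in the gas phase, raises the barrier, counted from the separated molecules, by 3.1 kcal/mol. Turning to the next name, going from B3LYP-D3(BJ)/def2-SVP to M06-2X/6-311+G(d,p)//B3LYP-D3(BJ)/def2-SVP, in electronic energy in the gas phase, raises the barrier, counted from the separated molecules, by 5.0 kcal/mol. For the remaining level, going from B3LYP-D3(BJ)/def2-SVP to ωB97M-V/def2-TZVP//B3LYP-D3(BJ)/def2-SVP, in electronic energy in the gas phase, raises the barrier, counted from the separated molecules, by 5.4 kcal/mol.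

How high, then, is the barrier itself at each level? The starting value is a barrier of 9.2 kcal/mol in electronic energy above the separated molecules at B3LYP-D3(BJ)/def2-SVP in the gas phase. The single point on the same basis set yields a barrier of 15.4 kcal/mol in electronic energy above the separated molecules at B3LYP/def2-SVP//B3LYP-D3(BJ)/def2-SVP in the gas phase. The computed value after that is a barrier of 9.5 kcal/mol in electronic energy above the separated molecules at PBE0-D3(BJ)/def2-SVP//B3LYP-D3(BJ)/def2-SVP in the gas phase. Its partner is a barrier of 12.3 kcal/mol in electronic energy above the separated molecules at PBE0-D3(BJ)/def2-TZVP//B3LYP-D3(BJ)/def2-SVP in the gas phase. Then comes a barrier of 14.3 kcal/mol in electronic energy above the separated molecules at M06-2X/6-311+G(d,p)//B3LYP-D3(BJ)/def2-SVP in the gas phase. The series closes with a barrier of 14.7 kcal/mol in electronic energy above the separated molecules at ωB97M-V/def2-TZVP//B3LYP-D3(BJ)/def2-SVP in the gas phase.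

What does the step release? The geometry's own level has a reaction energy of -54.8 kcal/mol in electronic energy between the separate, relaxed molecules of the two sides at B3LYP-D3(BJ)/def2-SVP in the gas phase. The next single point has a reaction energy of -48.2 kcal/mol in electronic energy between the separate, relaxed molecules of the two sides at B3LYP/def2-SVP//B3LYP-D3(BJ)/def2-SVP in the gas phase. Then stands a reaction energy of -62.9 kcal/mol in electronic energy between the separate, relaxed molecules of the two sides at PBE0-D3(BJ)/def2-SVP//B3LYP-D3(BJ)/def2-SVP in the gas phase. Beside it stands a reaction energy of -57.6 kcal/mol in electronic energy between the separate, relaxed molecules of the two sides at PBE0-D3(BJ)/def2-TZVP//B3LYP-D3(BJ)/def2-SVP in the gas phase. The following entry is a reaction energy of -57.3 kcal/mol in electronic energy between the separate, relaxed molecules of the two sides at M06-2X/6-311+G(d,p)//B3LYP-D3(BJ)/def2-SVP in the gas phase. The final one is a reaction energy of -57.4 kcal/mol in electronic energy between the separate, relaxed molecules of the two sides at ωB97M-V/def2-TZVP//B3LYP-D3(BJ)/def2-SVP in the gas phase.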